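Exam question: what happens along the path of the step `C1CCC([C:4]2=[CH:7][CH2:5]C[CH2:1]2)C1>>C1CCC([C:4]2=[CH:1]C[CH:5]=[CH:7]2)C1.[H][H]`, and how high is its barrier?

The reactant has two rings of five carbon atoms each, joined by a single bond. The cyclopentyl group sits on C4, one of the two alkene carbons of the ring that reacts, and C4 carries no hydrogen. The other alkene carbon, C7, carries one hydrogen and no further group. C1 is bonded to the substituted alkene carbon C4, and C5 is bonded to the unsubstituted alkene carbon C7. H1 stands on C1 and H5 stands on C5. A ring methylene links C1 and C5, and it is a methylene on both sides of the arrow. The structures hold no heteroatom and no formal charge.

The list of changes can be read off the two sides. H1-C1 and C5-H5 break, and H1-H5 forms. C1-C4 rises to a double bond, C7-C5 rises to a double bond, and C4-C7 drops to a single bond. On the right stand a ring with two double bonds, still carrying the cyclopentyl group, and one molecule of dihydrogen.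

As drawn, from left to right, this step is a loss of dihydrogen from a five-membered ring (a 1,4-elimination across the ring).

From these structures alone, one would expect a costly step. The forecaster reasoned that H1-C1 and C5-H5 would be two strong bonds to pay for, with only H1-H5 and one extra pi bond to gain. The five-membered ring should add to that cost, with H1 and H5 forced toward one another across it. The forecaster judged the height of the barrier from these costs.

The two bonds to carbon would differ slightly through the one substituent. The forecaster reasoned that the cyclopentyl group on C4 would help the allylic character that loosening C5-H5 should place across C5, C7 and C4. The forecaster therefore expected C5-H5 to change before H1-H5.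

The forecaster thought the step would be strongly endothermic. The forecaster reasoned that H1-C1 and C5-H5 would have to give way before H1-H5 returned much energy. The forecaster concluded that the transition state would be late. The forecaster also expected one continuous stage through a single saddle, with no intermediate or shoulder.

The calculation can now speak. Barriers are counted from the minimum at the reactant end of the path; unless something else is named they are given in electronic energy, in the gas phase, at B3LYP-D3(BJ)/def2-SVP. Bond orders are Wiberg bond orders in the IAO basis.

Three bonds carry the story of the path: H1-H5, H1-C1 and C5-H5. The place to begin is the contact between H1 and H5, together with the bonds that tie those atoms to C1 and C5. At 2% of the stretch of the path in which the bonds change the electronic energy at B3LYP-D3(BJ)/def2-SVP in the gas phase is 25.8 kcal/mol above the minimum at the reactant end of the path, with H1-H5 at 1.61 Å (bond order 0.03), H1-C1 at 1.17 Å (0.88), C5-H5 at 1.18 Å (0.88).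

How high is the top of the climb? The calculation finds a 61.3 kcal/mol barrier in electronic energy above the minimum at the reactant end of the path at B3LYP-D3(BJ)/def2-SVP in the gas phase. Beside it stands a 65.0 kcal/mol barrier in electronic energy above the minimum at the reactant end of the path at ωB97M-V/def2-TZVP//B3LYP-D3(BJ)/def2-SVP in the gas phase. The blind forecast of 60.0 kcal/mol for the barrier in electronic energy above the minimum at the reactant end of the path at B3LYP-D3(BJ)/def2-SVP in the gas phase was 1.3 kcal/mol too low, which counts as a hit.

Which distances does the molecule have at that top? At 41% of the stretch of the path in which the bonds change the electronic energy at B3LYP-D3(BJ)/def2-SVP in the gas phase is 61.3 kcal/mol above the minimum at the reactant end of the path, with H1-H5 at 0.99 Å (bond order 0.48), H1-C1 at 1.57 Å (0.40), C5-H5 at 1.57 Å (0.40). Where on the path does this saddle point lie? The transition state comes at 41% of the stretch of the path in which the bonds change. The blind forecast that the transition state would be late does not hold: judged by how far the bond changes have come, the transition state is central.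

Do H1-C1 and C5-H5 go one after the other? Along the path H1-C1 and C5-H5 change together. The saddle point gives the same answer for these two bonds: at the transition state, H1-C1 and C5-H5 are about equally far along. The next matter is the sequence of C5-H5 and H1-H5. The blind forecast that C5-H5 would change before H1-H5 along the path has the numbers leaning its way: the bond orders put C5-H5 ahead, though the lead is not wide enough on every measure for a firm call.

And the shape of the path as a whole? The forecast that the path would run in one stage holds: the path has a single stage.

Past the saddle point, the same three bonds are again the things to look at, this time with H1 and H5 as a pair and C1 and C5 as the atoms they have left behind. At 93% of the stretch of the path in which the bonds change the electronic energy at B3LYP-D3(BJ)/def2-SVP in the gas phase is 44.9 kcal/mol above the minimum at the reactant end of the path, with H1-H5 at 0.77 Å (bond order 0.91), H1-C1 at 2.09 Å (0.06), C5-H5 at 2.11 Å (0.05). At 93% of that stretch the path is not yet at its end: the energy there lies 13.6 kcal/mol above the minimum at the product end of the path. The calculation gives a reaction energy in electronic energy between the minima at the two ends of the path at B3LYP-D3(BJ)/def2-SVP in the gas phase that comes to 31.3 kcal/mol.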